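`[CH:4]#[N+:8][O-:9].N#CC[N:6]=[CH2:1]>>N#CC[N:6]1[CH:4]=[N:8][O:9][CH2:1]1`

`Cl[C:4]#[N+:8][O-:9].N#CC[N:6]=[CH2:1]>>N#CC[N:6]1[C:4](Cl)=[N:8][O:9][CH2:1]1`

Read from left to right, both reactions drawn here are of one class: each is a 1,3-dipolar cycloaddition of a nitrile oxide to an imine.

One group separates the two structures: the hydrogen member has a hydrogen atom on C4 of the nitrile oxide, and the chloro member has a chlorine atom there. The rest of both drawings is the same. The nitrile oxide is a three-atom unit, with C4 triple-bonded to N8 and N8 bonded to O9, a positive charge on N8 and a negative charge on O9. The imine has a methylene end, C1, double-bonded to N6, and N6 also carries a methylene group bearing a cyano group. Two bonds form, C4-N6 and O9-C1, and none breaks. The changed group sits directly on C4, an atom that gains a bond. C4-N8 drops to a double bond and N6-C1 drops to a single bond. Each product is a five-membered ring of N6, C4, N8, O9 and C1, with the cyano-bearing chain kept on N6.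

The level and the medium stay the same throughout: B3LYP-D3(BJ)/def2-SVP, in the gas phase; which barrier is the lower is said only for gaps over 1.0 kcal/mol; the two barriers have one kind of zero: the separated molecules; both kinds of energy rest on the geometries computed at B3LYP-D3(BJ)/def2-SVP, and the harmonic frequencies are computed there too; the zero-point-corrected energy is the electronic energy plus the zero-point energy of the harmonic vibrations.

The hydrogen member's barrier stands at 8.4 kcal/mol and the chloro member's at 4.8 kcal/mol in electronic energy; the chloro member's is the lower by 3.6 kcal/mol.

In the zero-point-corrected energy one finds a barrier of 10.0 kcal/mol for the hydrogen member and of 5.9 kcal/mol for the chloro member: the chloro member has the lower one, by 4.1 kcal/mol.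

From electronic energy to the zero-point-corrected energy the hydrogen member's barrier moves by +1.6 kcal/mol and the chloro member's by +1.1 kcal/mol; taken as the chloro member's barrier less the hydrogen member's, the gap is -3.6 kcal/mol in electronic energy and -4.1 kcal/mol in the zero-point-corrected energy, a move of 0.5 kcal/mol.

Over 70 counted pairs, made of 61 reactions of this class, a barrier's move has a median size of 1.0 kcal/mol, a gap's move one of 0.4 kcal/mol, and eight of ten gaps move by no more than 0.7 kcal/mol; counted over the 59 pairs whose gap is called in electronic energy: the same order in the zero-point-corrected energy in 58, the other order in none, too close to call in 1; this pair is one of those counted.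

As for a further pair of this class, what the gap is in electronic energy serves as the estimate in the zero-point-corrected energy, and 0.7 kcal/mol is what eight of ten keep within; a barrier by itself moves by 1.0 kcal/mol in the median, at least twice as far as a gap (0.4 kcal/mol); the 0.7 kcal/mol comes from the spread of the gaps' moves and holds nothing of the error of the harmonic treatment.

Worked on this pair: a move of 0.5 kcal/mol, within the 0.7 kcal/mol that eight of ten keep; the chloro member has the lower barrier in electronic energy and in the zero-point-corrected energy alike: the order holds.

How often such an estimate holds was counted on some computed cases of the class; for further cases it may hold less often.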